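Draw the two dienes, `CS/[CH:4]=[CH:3]/[CH:6]=[CH2:7]` and `C/[CH:4]=[CH:3]/[CH:6]=[CH2:7]`, beside their common partner `O=C/[CH:2]=[CH:8]/C(F)(F)F`. The partner carries an aldehyde group on C2 and a trifluoromethyl group on C8. The diene ends in a methylene at C7, and at its other end, C4, it carries the one thing that changes: a methylthio group in one member, a methyl group in the other. That group sits directly on an atom that gains a bond. Two bonds form, C4-C2 and C7-C8, and close a ring of six atoms. C6-C3 rises to a double bond, while C3-C4, C7-C6 and C8-C2 drop to single bonds.

The forecaster reasoned that the barrier should hang on how well the diene gives electron density to its partner at the forming bonds. It reasoned that a methyl group would give only weakly. It expected the sulfur lone pair to lift the diene's highest occupied orbital. It expected C4 to become the most nucleophilic end of the diene and to meet the most electrophilic carbon of the partner at C2 (both rankings are mistaken: the sulfur makes C7 the nucleophilic end, and the aldehyde group makes C8 the more electrophilic alkene carbon). The forecaster judged the size of the two groups a small matter next to that. The forecaster concluded that the methylthio member would have the lower barrier, and it guessed a figure for the gap.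

What follows is electronic energy at ωB97M-V/def2-TZVP on geometries from B3LYP-D3(BJ)/def2-SVP in the gas phase wherever nothing else is named, with each barrier counted from the separated molecules. The blind forecast that the methylthio member would have the lower barrier holds: the barrier in electronic energy above the separated molecules at ωB97M-V/def2-TZVP//B3LYP-D3(BJ)/def2-SVP in the gas phase for the methyl member, 12.5 kcal/mol, is higher than that for the methylthio member, 9.8 kcal/mol. On the size of the gap, the blind forecast of 3.0 kcal/mol for the gap by which the methylthio member would lie below the other, both barriers taken in electronic energy above the separated molecules at ωB97M-V/def2-TZVP//B3LYP-D3(BJ)/def2-SVP in the gas phase, came out 0.3 kcal/mol too large, which counts as a hit. In the calculation, the barrier in electronic energy above the separated molecules at ωB97M-V/def2-TZVP//B3LYP-D3(BJ)/def2-SVP in the gas phase of the methylthio member lies 2.7 kcal/mol below that of the methyl member.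

Now each member's transition state, where the reacting atoms form a ring of six atoms; both are endo, with the aldehyde's carbonyl group s-cis to the reacting double bond beside it. The varied group sits on C4. The bond to look at next is the one that atom makes, C4-C2. C4-C2 at the transition state of the methyl member, 2.54 Å, is shorter than that bond at the transition state of the methylthio member, 2.65 Å. At the methylene end the new bond is C7-C8. C7-C8 at the transition state of the methylthio member, 2.06 Å, is shorter than that bond at the transition state of the methyl member, 2.10 Å.

For the question of how far each bond has come, bond orders are Wiberg bond orders in the IAO basis, at B3LYP-D3(BJ)/def2-SVP. The mean share of their change in bond order that the two forming bonds have made at the transition state of the methyl member, 32%, and that at the transition state of the methylthio member, 31%, are about the same. Taking each member on its own, at the transition state of the methyl member, C4-C2 is less advanced than C7-C8, and at the transition state of the methylthio member, C7-C8 is further along than C4-C2. How evenly do the two bonds change? The synchronicity at the transition state of the methyl member, 0.64, is larger than that at the transition state of the methylthio member, 0.50. Where along the path do these structures stand? The transition state is early in both members.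

The step ends in a six-membered ring with the aldehyde group, the trifluoromethyl group and the varied group on three neighbouring carbons, C2, C8 and C4. The reaction energy in electronic energy between the separate, relaxed molecules of the two sides at ωB97M-V/def2-TZVP//B3LYP-D3(BJ)/def2-SVP in the gas phase for the methyl member, -46.2 kcal/mol, and that for the methylthio member, -46.3 kcal/mol, are about the same.

How does the barrier go with the C4-C2 distance at the transition state?

In this pair the lower barrier in electronic energy above the separated molecules at ωB97M-V/def2-TZVP//B3LYP-D3(BJ)/def2-SVP in the gas phase goes with the longer C4-C2 distance at the transition state.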